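`CC[C:4](C(=O)OC)=[N+:5]=[N-:1].FC(F)(F)[C:8]#[CH:7]`

An ethyl group and a methyl ester group sit on C4 of `CC[C:4](C(=O)OC)=[N+:5]=[N-:1]`, the carbon that carries the diazo unit N5-N1. A trifluoromethyl group sits on C8 of `FC(F)(F)[C:8]#[CH:7]`, and C7, the other alkyne carbon, carries a hydrogen. The right side of the step is the one molecule `CC[C@:4]1(C(=O)OC)[N:5]=[N:1][C:8](C(F)(F)F)=[CH:7]1`. As drawn, from left to right, this step is a 1,3-dipolar cycloaddition of a diazo compound to an alkyne.

In the diazo compound, C4 is doubly bonded to N5, N5 bears a formal positive charge, and N1, at the end of the chain, bears a formal negative charge. C7 and C8 are joined by a triple bond, and no atom of the alkyne is charged. The product carries no formal charge. Two bonds form: C4-C7 joins the substituted carbon of the diazo compound to the hydrogen-bearing alkyne carbon, and N1-C8 joins the end nitrogen to the alkyne carbon with the trifluoromethyl group. No pair of atoms bonded on the left is unbonded on the right. C4-N5 drops to a single bond. C7-C8, drawn triple on the left, is drawn double on the right. The product is a ring of five atoms, in the order C4, N5, N1, C8, C7, with a double bond between N5 and N1. In this ring, C4 bears four different groups, namely the ethyl group, the ester group, N5 and C7, and it is drawn with one definite configuration.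

The two levels differ in how the energy is computed, not in the structures: the geometries are those of B3LYP-D3(BJ)/def2-SVP; the comparison is of electronic energies in the gas phase; reaction energies are differences between the separate, relaxed molecules of the two sides. This step's reaction energy is -49.7 kcal/mol at B3LYP-D3(BJ)/def2-SVP and -43.3 kcal/mol at B3LYP-D3(BJ)/def2-TZVP: a shift of +6.4 kcal/mol. Within the class, over 479 counted steps, the shift has its median at +5.4 kcal/mol; +4.5 kcal/mol to +7.5 kcal/mol holds eight of ten; this step, one of those counted, lies inside that span. For a further step in this class, the class's rule gives that step's reaction energy at B3LYP-D3(BJ)/def2-TZVP as the one at B3LYP-D3(BJ)/def2-SVP plus 5.4 kcal/mol, usually to within 2.1 kcal/mol, that span's farthest reach from its median; such a margin covers the move from one level to the other and says nothing of the error left at the second. On this step: -49.7 kcal/mol plus 5.4 kcal/mol gives -44.3 kcal/mol; at B3LYP-D3(BJ)/def2-TZVP the calculation gives -43.3 kcal/mol; the difference, 1.0 kcal/mol, is inside the margin.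

How often such an estimate holds was counted on some computed cases of the class; for further cases it may hold less often.

With the geometries unchanged, a better level, ωB97M-V/def2-TZVP, gives this step a reaction energy of -52.8 kcal/mol.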